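Let us begin with what stands on the board, the bromo member `c1ccc([C:8]#[N+:7][S-:9])cc1.Br[C:2]#[CH:1]>>Br[c:2]1[s:9][n:7][c:8](-c2ccccc2)[cH:1]1` and the methoxymethyl member `c1ccc([C:8]#[N+:7][S-:9])cc1.COC[C:2]#[CH:1]>>COC[c:2]1[s:9][n:7][c:8](-c2ccccc2)[cH:1]1`. In both, the phenyl-bearing partner `[S-:9][N+:7]#[C:8]c1ccccc1` carries its phenyl ring on C8, with N7 in the middle and S9 at the far end. In both, the alkyne has a hydrogen on C1 and the varied group on C2. Two bonds form, C8-C1 and S9-C2. The one change therefore sits directly on an atom that gains a bond. In the bromo member a bromine atom is attached to C2. In the methoxymethyl member a methylene carbon is attached to C2, and the oxygen stands one atom further out.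

What would one expect from these drawings alone? The forecaster reasoned that the filled orbital of the partner, concentrated on sulfur, should interact with the empty orbital of the alkyne. The forecaster expected bromine to withdraw density and leave C2 the more electron-poor end of the triple bond. The forecaster thought the methoxymethyl group would behave largely like an alkyl group and work against the cycloaddition. The forecaster concluded that the bromo member would have the lower barrier and that the gap would stay modest.

The setting, unless another is named: electronic energy, ωB97M-V/def2-TZVP//B3LYP-D3(BJ)/def2-SVP, the gas phase, with a barrier measured from the separated molecules. The blind forecast that the bromo member would have the lower barrier does not hold: the barrier in electronic energy above the separated molecules at ωB97M-V/def2-TZVP//B3LYP-D3(BJ)/def2-SVP in the gas phase for the methoxymethyl member, 9.3 kcal/mol, is lower than that for the bromo member, 11.9 kcal/mol. On the size of the gap, the blind forecast of 2.0 kcal/mol for the gap by which the bromo member would lie below the other, both barriers taken in electronic energy above the separated molecules at ωB97M-V/def2-TZVP//B3LYP-D3(BJ)/def2-SVP in the gas phase, came out 4.6 kcal/mol too large. Going from one member to the other across this single change on C2, the barrier in electronic energy above the separated molecules at ωB97M-V/def2-TZVP//B3LYP-D3(BJ)/def2-SVP in the gas phase of the bromo member lies 2.6 kcal/mol above that of the methoxymethyl member.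

Now we turn to the two transition states. By bond order is meant the Wiberg bond order in the IAO basis, at B3LYP-D3(BJ)/def2-SVP. The group stands on C2. The bond to ask about next is S9-C2, with C8-C1 beside it. At the transition state of the bromo member, S9-C2 and C8-C1 are about equally far along. Setting the two members side by side on these forming bonds, the two members are about the same in the mean share of their change in bond order that the two forming bonds have made, the share of its change in bond order that C8-C1 has made and the share of its change in bond order that S9-C2 has made, all at the transition state. On how evenly the two bonds change, the synchronicity at the transition state of the bromo member, 1.00, is larger than that at the transition state of the methoxymethyl member, 0.92. As for the place of this point on the path, the transition state is early in both members.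

Where does the step end? The bromo member arrives at `Brc1cc(-c2ccccc2)ns1` and the methoxymethyl member at `COCc1cc(-c2ccccc2)ns1`. For these two ends of the path, the reaction energy in electronic energy between the separate, relaxed molecules of the two sides at ωB97M-V/def2-TZVP//B3LYP-D3(BJ)/def2-SVP in the gas phase for the bromo member, -90.3 kcal/mol, is lower than that for the methoxymethyl member, -87.4 kcal/mol. One pair of barriers remains for the board: the barrier in electronic energy above the separated molecules at B3LYP-D3(BJ)/def2-SVP in the gas phase for the methoxymethyl member, 5.3 kcal/mol, is lower than that for the bromo member, 8.1 kcal/mol.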